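Which bonds change in the step `COC(=O)[C:8]1=[C:4](C(F)(F)F)[C@:7]2(Cl)[C:5](=O)[O:2][C@H:10]1[CH:6]=[CH:11]2>>O=[C:5]=[O:2].COC(=O)[c:8]1[cH:10][cH:6][cH:11][c:7](Cl)[c:4]1C(F)(F)F`, and what barrier does the calculation give it? Two bonds have to break, C7-C5 and C10-O2, and what has to be made is extra bonding between atoms already joined. As drawn, from left to right, this step is a retro-Diels-Alder loss of carbon dioxide from the bicyclic adduct of a 2-pyrone and an alkyne. The reactant has two bridgehead atoms, C7 and C10, linked by three bridges of two atoms each: C4 and C8, C11 and C6, C5 and O2. The last of these bridges is a lactone, with C5 as its carbonyl carbon, bonded to C7, and O2 as its ring oxygen, bonded to C10. Bridgehead C7 carries the chlorine atom and bridgehead C10 carries a hydrogen. On the bridge of C4 and C8, the trifluoromethyl group stands on C4, next to C7, and the methyl ester group stands on C8, next to C10. C11 and C6 carry one hydrogen each. C4-C8 and C11-C6 are the two carbon-carbon double bonds of the reactant. With C7-C5 and C10-O2 gone, the lactone bridge leaves as carbon dioxide, in which O2-C5 rises to a double bond. The carbons C7, C4, C8, C10, C6 and C11 now form a benzene ring, in which C7 and C10 each have three neighbours. The geometries come from B3LYP-D3(BJ)/def2-SVP; the barriers, electronic energies in the gas phase, count from the reactant at its lowest located minimum. From B3LYP/def2-SVP to B3LYP-D3(BJ)/def2-SVP this step's barrier goes from 16.0 kcal/mol to 15.8 kcal/mol: by -0.2 kcal/mol. Eight of ten of the 357 steps of its class computed alike show a move between -0.7 kcal/mol and -0.1 kcal/mol, with a median of -0.4 kcal/mol: this step lies inside that span. For a next step computed alike expect the barrier at B3LYP-D3(BJ)/def2-SVP within 0.3 kcal/mol of its barrier at B3LYP/def2-SVP plus the class's median: it held in eight of ten or more of these steps. This step's own barriers, 16.0 kcal/mol at B3LYP/def2-SVP and 15.8 kcal/mol at B3LYP-D3(BJ)/def2-SVP, differ by 0.2 kcal/mol; adding the median gives 15.6 kcal/mol and leaves 0.2 kcal/mol: within the allowance. This step is one of the 357 steps counted.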